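What can I read off this step from its structures alone, atom by atom?

Start with the groups on and next to the reacting atoms in `C[N+:7](=[CH2:6])[CH2-:3].Fc1ccccc1[C:8]#[CH:5]>>C[N:7]1[CH2:6][CH:5]=[C:8](c2ccccc2F)[CH2:3]1`: a methyl group stands on N7, a fluorophenyl ring stands on C8, and one hydrogen stands on C5. The step drawn here, read from left to right, is a 1,3-dipolar cycloaddition of an azomethine ylide to an alkyne.

In the ylide `[CH2:6]=[N+:7]([CH2-:3])C`, N7 bears a formal positive charge and is double-bonded to C6, while C3 bears a formal negative charge; C3 and C6 are both methylene ends. The alkyne `[CH:5]#[C:8]c1ccccc1F` has its triple bond between C5 and C8, and its fluorine sits on the ring carbon next to the one that bears C8. The product `C[N:7]1[CH2:6][CH:5]=[C:8](c2ccccc2F)[CH2:3]1` is one neutral molecule with a five-membered ring that holds one nitrogen. Two bonds form, C6-C5 and C3-C8, and they join the two ends of the ylide to the two ends of the alkyne. C3, the carbon with the formal negative charge, is the one that bonds to the aryl-bearing C8, and C6 bonds to C5, the carbon with the hydrogen. C6-N7 drops to a single bond. C5-C8, a triple bond on the left, drops to a double bond. Both formal charges are gone on the product side.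

The class is one in which two molecules become one; the two reaction energies told here are taken between the separate, relaxed molecules of the two sides, as the product side's energy less the reactant side's; the level is B3LYP-D3(BJ)/def2-SVP in the gas phase, for geometries and harmonic frequencies too. This step's reaction energy is -87.3 kcal/mol in electronic energy and -81.7 kcal/mol with zero-point energy: a correction of +5.6 kcal/mol. Every vibration keeps some energy even at absolute zero, its zero-point energy; one molecule made from two has more vibrations than the two had together. Whatever the class, over 22,029 computed steps in which two molecules become one, the largest with 28 non-hydrogen atoms, the correction has a median of +4.5 kcal/mol, and four in five lie between +3.4 kcal/mol and +5.6 kcal/mol; where no class is known, add 4.5 kcal/mol to the electronic reaction energy and keep a margin of 1.1 kcal/mol. That margin comes from the classes counted, most of them cycloadditions, and holds less often outside them. The 482 steps counted for this class have their median correction at +4.8 kcal/mol, and four in five of the corrections lie between +4.2 kcal/mol and +5.8 kcal/mol; this step lies inside that range. The finer rule puts the reaction energy with zero-point energy of a further step of the class at its electronic reaction energy plus 4.8 kcal/mol, margin 1.0 kcal/mol (how far that range reaches from its median); a margin here is on the correction alone, not on the reaction energy's own accuracy. For this step the coarser estimate is -82.8 kcal/mol, the computed value -81.7 kcal/mol: 1.1 kcal/mol away, inside the coarser rule's margin of 1.1 kcal/mol. The class's rule yields -87.3 kcal/mol plus 4.8 kcal/mol, that is -82.5 kcal/mol, and leaves 0.8 kcal/mol to the computed -81.7 kcal/mol: inside the class's margin of 1.0 kcal/mol; of the two the class's rule lands nearer.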